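The methoxycarbonyloxy member: `COC(=O)Oc1cccc[c:6]1[O:3][C:5](SC)=[S:8]>>COC(=O)Oc1cccc[c:6]1[S:8][C:5](SC)=[O:3]`

The 4-bromophenyl member: `CS[C:5](=[S:8])[O:3][c:6]1ccccc1-c1ccc(Br)cc1>>CS[C:5]([S:8][c:6]1ccccc1-c1ccc(Br)cc1)=[O:3]`

The pair shown is made of two reactions of a single class: each time, from left to right as drawn, a 1,3 shift of an aryl group from oxygen to sulfur in O-aryl thiono compounds.

Common to both: a benzene ring, with C6 as the ring carbon that carries the reacting unit, and that unit built around C5, which also holds a sulfur with a methyl group on it. The labels mean the same thing in both members, so one account does for the pair.

Left-hand side of the methoxycarbonyloxy member and of the 4-bromophenyl member alike: C6 is bonded to O3, O3 is singly bonded to C5, and C5 is doubly bonded to S8, which ends the chain. Right-hand side of both: C6 is bonded to S8, S8 is singly bonded to C5, and C5 is doubly bonded to O3, which now ends the chain. New on the right: C6-S8. Gone from the left: C6-O3. O3-C5 rises to a double bond and C5-S8 drops to a single bond.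

The one thing that differs is the group on the ring carbon next to C6. In the methoxycarbonyloxy member, that neighbour carries the methoxycarbonyloxy group, bonded to the ring through its own oxygen. In the 4-bromophenyl member, it carries a 4-bromophenyl ring, bonded through a ring carbon, with the bromine opposite the point of attachment. Each group stands next to C6 on both sides of the drawing.

In the solvent model no structure is relaxed again: reactants and products stand as optimised in the gas phase; lower means more negative or less positive, and a lower member is named only where the two differ by more than 1.0 kcal/mol; the level B3LYP-D3(BJ)/def2-SVP and electronic energy are common to the four reaction energies; either member's reaction energy is a difference between the reactant and the product, each at its lowest located minimum: right-hand side less left-hand side. In the gas phase the reaction energy of the methoxycarbonyloxy member is -13.3 kcal/mol and that of the 4-bromophenyl member -12.8 kcal/mol, 0.5 kcal/mol from each other: no lower member is named. In a conductor-like polarizable continuum model of toluene the methoxycarbonyloxy member shows a reaction energy of -13.6 kcal/mol, the 4-bromophenyl member one of -12.3 kcal/mol; the difference comes to 1.3 kcal/mol, and the lower value belongs to the methoxycarbonyloxy member. The 4-bromophenyl member's reaction energy less the methoxycarbonyloxy member's equals the energy of an exchange on paper, in which the 4-bromophenyl member's reaction runs forwards and the methoxycarbonyloxy member's backwards. From the gas phase to the conductor-like model of toluene, -0.3 kcal/mol is the shift of the methoxycarbonyloxy member's reaction energy and +0.5 kcal/mol that of the 4-bromophenyl member's; that takes the difference from +0.5 kcal/mol to +1.3 kcal/mol: a change of 0.8 kcal/mol. Within the class (160 counted pairs from 145 reactions), one reaction energy shifts by 0.3 kcal/mol and a pair's difference by 0.1 kcal/mol (median sizes); in eight pairs out of ten the difference changes by 0.3 kcal/mol at most; 60 pairs can be ranked in the gas phase, and in the conductor-like model of toluene the ranking is unchanged in 53, reversed in none and lost, as too close, in 7; this pair is one of the pairs counted for the class. On a further pair from this class, no correction is applied: the difference in the gas phase is taken over in the conductor-like model of toluene, and eight times out of ten that misses by 0.3 kcal/mol or less; the lower member stays the lower in 53 of 60 pairs that can be ranked; one reaction energy alone shifts by 0.3 kcal/mol in the median, at least double the 0.1 kcal/mol of a difference; the accuracy of the continuum model is not what these counts test. For this pair the rule is off by 0.8 kcal/mol, a miss outside the 0.3 kcal/mol that covers eight pairs in ten; the call is too close in the gas phase; in the conductor-like model of toluene the lower reaction energy belongs to the methoxycarbonyloxy member.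

How often such an estimate holds was counted on some computed cases of the class; for further cases it may hold less often.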